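I start with what the forecaster could see. It had the two drawn molecules, the product, the list of bonds that change, and the question. It had no energy, no length, no bond order. I want to walk the same road and then look at the calculated values.

The structures come before anything else. Partner A is `C[CH:5]=[N+:8]=[N-:9]`, which bears C5, N8 and N9, and partner B is `[CH2:6]=[CH:4]C(N)=O`, which bears C4 and C6. The whole change is `C[CH:5]=[N+:8]=[N-:9].NC(=O)[CH:4]=[CH2:6]>>C[C@H:5]1[N:8]=[N:9][CH2:6][C@H:4]1C(N)=O`. In partner A a methyl group sits on C5, and C5 is joined to N8, which is joined to the end atom N9. In partner B the amide group sits on C4, and C6 is a plain methylene end. C5-C4 forms. N9-C6 forms. The product `C[C@H]1N=NC[C@H]1C(N)=O` is a ring of five atoms as drawn, with the methyl group and the amide group on neighbouring ring carbons.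

Now the forecaster's road. The forecaster reasoned that both new bonds would close in one kinetic event. It thought that the carbon end of the diazo unit would seek the alkene carbon that the amide group depletes. In the forecaster's view that carbon was C6. The forecaster concluded that the pairing asked about would be the less polarised of the two possible ones. It reasoned that the barrier should therefore be raised above what the other pairing would cost. The forecaster judged that the methyl group on C5 would help a little as a donor. It also thought that the nearness of this methyl group to C4 would cost a little. The forecaster assumed that the s-trans arrangement would leave the amide group to act only through conjugation with the alkene. For the look of the saddle point, the forecaster expected an early one, since it thought the reaction would release much energy. The forecaster expected the carbon-carbon contact to be the closer of the two, and it expected the nitrogen-carbon contact to stay longer.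

That is the whole forecast. I commit to it and move on to the geometry.

The reacting atoms form a ring of five atoms at the saddle point, and the amide carbonyl group is s-trans to the reacting double bond beside it. I take the carbon-carbon contact. The optimised saddle point has a C5-C4 distance of 2.27 Å at the transition state. The forecast of 2.22 Å for C5-C4 came out 0.05 Å too short, which counts as a hit. The nitrogen-carbon contact is next, and here I find an N9-C6 distance of 2.19 Å. For this second contact, the forecast of 2.40 Å for N9-C6 came out 0.21 Å too long. The guess that the carbon-carbon contact would be the closer one did not hold.

Lengths of different element pairs are hard to set side by side, and I turn to bond orders. A word on terms: by bond order is meant the Wiberg bond order in the IAO basis, by charge the IAO charge, at B3LYP-D3(BJ)/def2-SVP. In these terms, the bond order of C5-C4 at the transition state, 0.33, and that of N9-C6, 0.35, are about the same. Along the whole course, along the path N9-C6 and C5-C4 change together. The vibration that carries the system over the top is a single imaginary frequency of 422i cm-1. How far has the bonding come? Counted against the product, the two forming bonds have made 34% of their change in bond order on average at the transition state. On the position of the saddle point, the blind forecast that the transition state would be early holds: the saddle point is early.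

Which way does charge move between the two molecules? By the calculation, partner A has given up 0.14 e of charge at the transition state. The orbitals go with that direction, because the gap from the HOMO of partner A to the LUMO of partner B at B3LYP-D3(BJ)/def2-SVP, 4.5 eV, is smaller than the gap from the HOMO of partner B to the LUMO of partner A at B3LYP-D3(BJ)/def2-SVP, 5.7 eV.

Energies remain. The convention comes before any value: the level is ωB97M-V/def2-TZVP//B3LYP-D3(BJ)/def2-SVP in the gas phase and the energies are given in electronic energy, unless something else is named; a barrier is counted from the separated molecules. I ask what bending the two molecules costs. In the energy split, the 18.6 kcal/mol of electronic energy to distort partner A, the 8.3 kcal/mol of electronic energy to distort partner B and the electronic interaction energy of -20.3 kcal/mol between them add up to the barrier of 6.6 kcal/mol in electronic energy above the separated molecules at B3LYP-D3(BJ)/def2-SVP in the gas phase.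

The end point of the reaction is next. The calculation gives a -40.9 kcal/mol reaction energy in electronic energy between the separate, relaxed molecules of the two sides at ωB97M-V/def2-TZVP//B3LYP-D3(BJ)/def2-SVP in the gas phase.

Now the climb itself, at the level that the forecaster was asked about. The saddle point stands at a barrier in electronic energy above the separated molecules at ωB97M-V/def2-TZVP//B3LYP-D3(BJ)/def2-SVP in the gas phase that comes to 10.1 kcal/mol. Set against that value, the blind forecast of 15.0 kcal/mol for the barrier in electronic energy above the separated molecules at ωB97M-V/def2-TZVP//B3LYP-D3(BJ)/def2-SVP in the gas phase came out 4.9 kcal/mol too high.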